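We begin with a ring of four atoms at the saddle point, the ring in which the bonds change, and to see which atoms they are we write the reaction on the board: `C/[N:2]=[C:9](C)\[C:3](O)=[C:1](/C)N>>C[N:2]1[C:9](C)=[C:3](O)[C:1]1(C)N`.

Let us walk along the chain on the left. N2 carries a methyl group and a double bond to C9. C9 carries a methyl group and is joined to C3. C3 carries the hydroxyl group and a double bond to C1, and C1 carries a methyl group and the amino group. On the right stands a ring of four atoms, and C1 now carries N2 as well as its methyl and amino groups. So we can read off the changes in this step. C1-N2 is the new bond. C3-C1 drops to a single bond, C3-C9 rises to a double bond, and C9-N2 drops to a single bond.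

The saddle point and the minima on both sides are optimised at B3LYP-D3(BJ)/def2-SVP, and every other level we discuss is a single point on those geometries. How high is the barrier at the level of the geometry? What does each of the other levels give for the barrier and for the reaction energy? How large is each shift, and in which direction?

The level is B3LYP-D3(BJ)/def2-SVP in the gas phase and the energies are given in electronic energy, unless something else is named; a barrier is counted from the minimum at the reactant end of the path.

Starting at the level of the geometry, the calculation finds a barrier of 44.2 kcal/mol in electronic energy above the minimum at the reactant end of the path at B3LYP-D3(BJ)/def2-SVP in the gas phase. Beside that barrier we write a reaction energy in electronic energy between the minima at the two ends of the path at B3LYP-D3(BJ)/def2-SVP in the gas phase that comes to 17.2 kcal/mol.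

Now we open the next column on the board. Here the saddle point stands at a barrier of 44.6 kcal/mol in electronic energy above the minimum at the reactant end of the path at B3LYP/def2-SVP//B3LYP-D3(BJ)/def2-SVP in the gas phase. For the two ends of the path we note a reaction energy in electronic energy between the minima at the two ends of the path at B3LYP/def2-SVP//B3LYP-D3(BJ)/def2-SVP in the gas phase that comes to 16.9 kcal/mol. Now the shift: going from B3LYP-D3(BJ)/def2-SVP to B3LYP/def2-SVP//B3LYP-D3(BJ)/def2-SVP, in electronic energy in the gas phase, moves the barrier, counted from the minimum at the reactant end of the path, by 0.4 kcal/mol, which counts as about the same.

Two levels remain, and they share one basis set. The board now gets a barrier of 48.8 kcal/mol in electronic energy above the minimum at the reactant end of the path at M06-2X/def2-TZVP//B3LYP-D3(BJ)/def2-SVP in the gas phase. The entry for the two ends is a reaction energy in electronic energy between the minima at the two ends of the path at M06-2X/def2-TZVP//B3LYP-D3(BJ)/def2-SVP in the gas phase that comes to 16.3 kcal/mol. We mark the shift for this column too: going from B3LYP-D3(BJ)/def2-SVP to M06-2X/def2-TZVP//B3LYP-D3(BJ)/def2-SVP, in electronic energy in the gas phase, raises the barrier, counted from the minimum at the reactant end of the path, by 4.7 kcal/mol.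

That leaves the final column. Its entry for the saddle point is a barrier of 46.8 kcal/mol in electronic energy above the minimum at the reactant end of the path at ωB97M-V/def2-TZVP//B3LYP-D3(BJ)/def2-SVP in the gas phase. Under it we write a reaction energy in electronic energy between the minima at the two ends of the path at ωB97M-V/def2-TZVP//B3LYP-D3(BJ)/def2-SVP in the gas phase that comes to 14.7 kcal/mol. The shift completes the column: going from B3LYP-D3(BJ)/def2-SVP to ωB97M-V/def2-TZVP//B3LYP-D3(BJ)/def2-SVP, in electronic energy in the gas phase, raises the barrier, counted from the minimum at the reactant end of the path, by 2.7 kcal/mol.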